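`C[CH:1]=[N+:5]=[N-:4].CC(=O)[C:3]1=[CH:8]C(=O)C=CC1=O`

I start with the bonds. C1-C8 forms. N4-C3 forms. Those are the two new bonds, and I read them straight off `C[CH:1]=[N+:5]=[N-:4].CC(=O)[C:3]1=[CH:8]C(=O)C=CC1=O>>CC(=O)[C@@:3]12C(=O)C=CC(=O)[C@@H:8]1[C@H:1](C)[N:5]=[N:4]2`.

Who brings what? The molecule `C[CH:1]=[N+:5]=[N-:4]` carries C1, N5 and N4 in a row, with a methyl group on C1 and the formal charges on the two nitrogen atoms. Its partner `CC(=O)[C:3]1=[CH:8]C(=O)C=CC1=O` carries C3 and C8, joined by a double bond inside a six-membered ring. C3 bears the acetyl group. C8 bears a hydrogen.

C8-C3 drops to a single bond. C1-N5 drops to a single bond. The reacting atoms C1, N5, N4, C3 and C8 close a ring of five atoms at the transition state, with a carbonyl group s-cis to the reacting C8-C3 double bond. The product is `CC(=O)[C@:3]12[N:4]=[N:5][C@@H:1](C)[C@H:8]1C(=O)C=CC2=O`, with the new ring sharing C3 and C8 with the old one.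

Good. The step is clear. Now the questions. How high is the saddle point? And what do I mean by high: which kind of energy do I count? One saddle point, several correct answers. I go through them in order.

I fix the convention before any energy: what follows is electronic energy at ωB97M-V/def2-TZVP on geometries from B3LYP-D3(BJ)/def2-SVP in the gas phase wherever nothing else is named, with each barrier counted from the separated molecules.

Bare electronic energy comes at the start. The calculation finds a -3.5 kcal/mol barrier in electronic energy above the separated molecules at ωB97M-V/def2-TZVP//B3LYP-D3(BJ)/def2-SVP in the gas phase. I note the sign and move on.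

Next, zero-point energy. On the vibrational side, going from electronic energy to electronic energy with zero-point energy at B3LYP-D3(BJ)/def2-SVP in the gas phase raises the barrier, counted from the separated molecules, by 1.8 kcal/mol. With that term included I have a -1.7 kcal/mol barrier in electronic energy with zero-point energy above the separated molecules at ωB97M-V/def2-TZVP//B3LYP-D3(BJ)/def2-SVP in the gas phase.

Then enthalpy. Here going from electronic energy to enthalpy at B3LYP-D3(BJ)/def2-SVP in the gas phase moves the barrier, counted from the separated molecules, by 0.9 kcal/mol, which counts as about the same. The computed value is a -2.5 kcal/mol barrier in enthalpy above the separated molecules at ωB97M-V/def2-TZVP//B3LYP-D3(BJ)/def2-SVP in the gas phase.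

What does the next rung of the ladder do? In the harmonic treatment, going from electronic energy to free energy (harmonic, 1 atm) at B3LYP-D3(BJ)/def2-SVP in the gas phase raises the barrier, counted from the separated molecules, by 15.9 kcal/mol. That leaves a 12.4 kcal/mol barrier in free energy (harmonic, 1 atm) above the separated molecules at ωB97M-V/def2-TZVP//B3LYP-D3(BJ)/def2-SVP in the gas phase.

The standard state is still open. The standard state of a free energy for dissolved species is a fixed reference concentration for each molecule, in place of the reference pressure used for a gas. With that reference, going from electronic energy to free energy (harmonic, 1 M) at B3LYP-D3(BJ)/def2-SVP in the gas phase raises the barrier, counted from the separated molecules, by 14.0 kcal/mol. The saddle point then stands at a 10.5 kcal/mol barrier in free energy (harmonic, 1 M) above the separated molecules at ωB97M-V/def2-TZVP//B3LYP-D3(BJ)/def2-SVP in the gas phase.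

What remains is the treatment of the low modes. How do the soft vibrations count? For the concentration reference I get a 10.4 kcal/mol barrier in free energy (low modes after Grimme, 1 M) above the separated molecules at ωB97M-V/def2-TZVP//B3LYP-D3(BJ)/def2-SVP in the gas phase. For the pressure reference the same saddle point comes out as a 12.3 kcal/mol barrier in free energy (low modes after Grimme, 1 atm) above the separated molecules at ωB97M-V/def2-TZVP//B3LYP-D3(BJ)/def2-SVP in the gas phase.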